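Two bonds have to change in `CCO/[C:1](=[CH:2]/[N-:9][N+:7]#[C:10]C)[CH3:4]>>CCO[C:1](/[CH:2]=[N:9]\[N:7]=[CH:10]\C)=[CH2:4]`: H4-C10 forms and H4-C4 breaks. C4 is the methyl carbon on C1, which also carries the ethoxy group, and C10 is the nitrile carbon, bearing a methyl group of its own. H4 must therefore travel from C4 to C10, along a chain that runs through C1, C2, N9 and N7. In the same step C4-C1 rises to a double bond, C1-C2 drops to a single bond and C2-N9 rises to a double bond, while N7-C10, drawn triple in the reactant, is drawn double in the product. The reactant carries formal charges on N7 and N9; the product carries none.

As drawn, from left to right, this step is a [1,6] shift of hydrogen from a methyl group, cis to the dipole on the far carbon of the vinyl group, to the nitrile carbon of an N-vinyl nitrile imine, giving an azine. This shift is one of two rival steps of this nitrile imine, and this calculation does not show it to beat the other, ring closure to a 4H-pyrazole.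

What number does the barrier of this shift take, and how far does that number depend on what is counted? Where does it stand in each kind of energy, at each level of theory and in each medium? Every barrier that comes now belongs to one saddle point. Unless something else is named, barriers are counted from the minimum at the reactant end of the path and given in electronic energy, in the gas phase, at ωB97M-V/def2-TZVP//B3LYP-D3(BJ)/def2-SVP. On that footing the calculation gives a barrier that comes to 21.0 kcal/mol above the minimum at the reactant end of the path, in electronic energy at ωB97M-V/def2-TZVP//B3LYP-D3(BJ)/def2-SVP in the gas phase.

Next on the ladder of energies stands a barrier that comes to 18.0 kcal/mol above the minimum at the reactant end of the path, in electronic energy with zero-point energy at ωB97M-V/def2-TZVP//B3LYP-D3(BJ)/def2-SVP in the gas phase. The enthalpy of activation is the difference in enthalpy between the saddle point and the reactant, with the thermal terms included alongside the electronic and zero-point energies. The step here has a barrier that comes to 17.1 kcal/mol above the minimum at the reactant end of the path, in enthalpy at ωB97M-V/def2-TZVP//B3LYP-D3(BJ)/def2-SVP in the gas phase. The next rung is a barrier that comes to 19.4 kcal/mol above the minimum at the reactant end of the path, in free energy (harmonic, 1 atm) at ωB97M-V/def2-TZVP//B3LYP-D3(BJ)/def2-SVP in the gas phase. The other standard state comes out as a barrier that comes to 19.4 kcal/mol above the minimum at the reactant end of the path, in free energy (harmonic, 1 M) at ωB97M-V/def2-TZVP//B3LYP-D3(BJ)/def2-SVP in the gas phase. The treatment of the low modes brings a barrier that comes to 19.2 kcal/mol above the minimum at the reactant end of the path, in free energy (low modes after Grimme, 1 atm) at ωB97M-V/def2-TZVP//B3LYP-D3(BJ)/def2-SVP in the gas phase. Its counterpart at the other standard state is a barrier that comes to 19.2 kcal/mol above the minimum at the reactant end of the path, in free energy (low modes after Grimme, 1 M) at ωB97M-V/def2-TZVP//B3LYP-D3(BJ)/def2-SVP in the gas phase.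

Now the level of theory, on unchanged geometries. One set of structures, the saddle point and the minima on both sides as optimised at B3LYP-D3(BJ)/def2-SVP, gives a barrier in electronic energy above the minimum at the reactant end of the path in the gas phase of 19.6 kcal/mol at B3LYP-D3(BJ)/def2-SVP, 18.5 kcal/mol at B3LYP-D3(BJ)/6-31G(d), 21.1 kcal/mol at ωB97X-D/def2-TZVP and 21.0 kcal/mol at ωB97M-V/def2-TZVP. Against the geometries' own level, going from B3LYP-D3(BJ)/def2-SVP to B3LYP-D3(BJ)/6-31G(d)//B3LYP-D3(BJ)/def2-SVP, in electronic energy in the gas phase, lowers the barrier, counted from the minimum at the reactant end of the path, by 1.1 kcal/mol. On the same comparison, going from B3LYP-D3(BJ)/def2-SVP to ωB97X-D/def2-TZVP//B3LYP-D3(BJ)/def2-SVP, in electronic energy in the gas phase, raises the barrier, counted from the minimum at the reactant end of the path, by 1.5 kcal/mol.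

Last comes the medium, in four continuum treatments. Taking the first solvent, the barrier, counted from the minimum at the reactant end of the path, moves by 0.5 kcal/mol on the way from the gas phase into a conductor-like polarizable continuum model of acetonitrile, at B3LYP-D3(BJ)/def2-SVP, in electronic energy: the two values count as about the same. Its second model gives this account: the barrier, counted from the minimum at the reactant end of the path, moves by 0.2 kcal/mol on the way from the gas phase into the SMD (solvation model based on density) continuum model of acetonitrile, at B3LYP-D3(BJ)/def2-SVP, in electronic energy: the two values count as about the same. For the other solvent, the barrier, counted from the minimum at the reactant end of the path, moves by 0.3 kcal/mol on the way from the gas phase into a conductor-like polarizable continuum model of toluene, at B3LYP-D3(BJ)/def2-SVP, in electronic energy: the two values count as about the same. Its second model completes the set: the barrier, counted from the minimum at the reactant end of the path, moves by 0.2 kcal/mol on the way from the gas phase into the SMD (solvation model based on density) continuum model of toluene, at B3LYP-D3(BJ)/def2-SVP, in electronic energy: the two values count as about the same.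

The path closes on a reaction energy of -20.9 kcal/mol between the minima at the two ends of the path, in electronic energy at B3LYP-D3(BJ)/def2-SVP in the gas phase. It also has a reaction energy of -28.8 kcal/mol between the minima at the two ends of the path, in electronic energy at ωB97M-V/def2-TZVP//B3LYP-D3(BJ)/def2-SVP in the gas phase.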